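In `C[N-:3][N+:7]#[C:9]C(F)(F)F` the terminal carbon C9 carries a trifluoromethyl group and the anionic nitrogen N3 carries a methyl group, with N7 between them. In `CC/[CH:5]=[CH:8]/C` C5 bears an ethyl group and C8 a methyl group, on opposite sides of the double bond. What must happen to reach `CC[C@@H:5]1[C:9](C(F)(F)F)=[N:7][N:3](C)[C@H:8]1C`? C9-C5 forms and N3-C8 forms, and the reacting atoms make a ring of five atoms at the transition state.

How high should the climb be? The forecaster reasoned that the trifluoromethyl group would make the dipole electrophilic at carbon, and that the alkyl groups would raise the occupied orbital of the alkene. It thought that this pairing would keep the barrier down. The forecaster argued that substituents on both alkene ends and the methyl group on nitrogen would press against each other, so it expected a value above that of a terminal alkene.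

What of the energy released? The forecaster reasoned that two new single bonds would replace one pi bond and the delocalisation of the dipole. It expected a strongly exothermic reaction, and it thought that four substituents around the new ring would trim the release.

An energy needs its convention: barriers are counted from the separated molecules; unless something else is named they are given in electronic energy, in the gas phase, at ωB97M-V/def2-TZVP//B3LYP-D3(BJ)/def2-SVP. The saddle point then stands at a barrier in electronic energy above the separated molecules at ωB97M-V/def2-TZVP//B3LYP-D3(BJ)/def2-SVP in the gas phase that comes to 6.9 kcal/mol. On the height of the climb, the blind forecast of 12.0 kcal/mol for the barrier in electronic energy above the separated molecules at ωB97M-V/def2-TZVP//B3LYP-D3(BJ)/def2-SVP in the gas phase lies 5.1 kcal/mol over the calculated value. Across the whole step the calculation finds a reaction energy of -75.1 kcal/mol in electronic energy between the separate, relaxed molecules of the two sides at ωB97M-V/def2-TZVP//B3LYP-D3(BJ)/def2-SVP in the gas phase. The blind forecast of -46.0 kcal/mol for the reaction energy in electronic energy between the separate, relaxed molecules of the two sides at ωB97M-V/def2-TZVP//B3LYP-D3(BJ)/def2-SVP in the gas phase lies 29.1 kcal/mol over the calculated value.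

From where else can the count start? The two partners form a complex on the way in, and from there the same saddle point has a barrier in electronic energy above the complex of the two partners at ωB97M-V/def2-TZVP//B3LYP-D3(BJ)/def2-SVP in the gas phase that comes to 11.0 kcal/mol. At the level of the geometry, counted from the complex of the two partners the barrier in electronic energy at B3LYP-D3(BJ)/def2-SVP in the gas phase is 6.7 kcal/mol higher than counted from the separated molecules. The depth of the complex is no sharp number here: in a double-zeta basis close partners borrow each other's basis functions, and that lowers both the complex and the transition state by a few kcal/mol against the separated molecules.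

What do other levels make of the same geometries? Side by side, with the saddle point and the minima on both sides kept as optimised at B3LYP-D3(BJ)/def2-SVP, the barrier in electronic energy above the separated molecules in the gas phase comes to 1.6 kcal/mol at B3LYP-D3(BJ)/def2-SVP, 1.8 kcal/mol at PBE0-D3(BJ)/def2-SVP, 4.6 kcal/mol at ωB97X-D/def2-SVP, 8.2 kcal/mol at ωB97X-D/def2-TZVP and 6.9 kcal/mol at ωB97M-V/def2-TZVP. For the first change of functional, set against B3LYP-D3(BJ)/def2-SVP, PBE0-D3(BJ)/def2-SVP//B3LYP-D3(BJ)/def2-SVP moves the barrier, counted from the separated molecules, by 0.2 kcal/mol, which counts as about the same, both in electronic energy in the gas phase. With the next functional, set against B3LYP-D3(BJ)/def2-SVP, ωB97X-D/def2-SVP//B3LYP-D3(BJ)/def2-SVP raises the barrier, counted from the separated molecules, by 3.0 kcal/mol, both in electronic energy in the gas phase. In the triple-zeta basis, set against B3LYP-D3(BJ)/def2-SVP, ωB97X-D/def2-TZVP//B3LYP-D3(BJ)/def2-SVP raises the barrier, counted from the separated molecules, by 6.6 kcal/mol, both in electronic energy in the gas phase.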